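Question: for the step `C[CH:1]1O[C:9](=O)[CH:7](N)[C:6]1=O>>C[CH:1]1O[C:9]1=O.N[CH:7]=[C:6]=O`, how far does the computed barrier differ from one level of theory to the next when all levels use the same optimised structures?

Answer. The reactant `C[CH:1]1O[C:9](=O)[CH:7](N)[C:6]1=O` is a five-membered ring made of C1, the ring oxygen, C9, C7 and C6. C1 carries a methyl group and is bonded to the ring oxygen on one side and to C6 on the other side. C9 is the carbonyl carbon of the ester group and sits between the ring oxygen and C7. C7 bears the amino group and lies between the two carbonyl carbons, C9 and C6. C6 is the ketone carbon.

The products are `CC1OC1=O` and `NC=C=O`. In `C[CH:1]1O[C:9]1=O` C1, the ring oxygen and C9 make up a three-membered ring, so C1-C9 forms. The fragment `N[CH:7]=[C:6]=O` takes C7 and C6 away with the amino group and the ketone oxygen. For that, C1-C6 breaks and C7-C9 breaks. C7-C6, drawn single in the reactant, rises to a double bond. At the saddle point the reacting atoms C1, C9, C7 and C6 form a ring of four atoms.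

The saddle point and the minima on both sides of it were optimised at B3LYP-D3(BJ)/def2-SVP, and every other level is a single point on those structures. Three things are open. What does the dispersion term do to the barrier? What does each of the two other levels do to it? How high is the barrier at each level?

The convention comes before any energy: barriers are counted from the minimum at the reactant end of the path; unless something else is named they are given in electronic energy, in the gas phase, at B3LYP-D3(BJ)/def2-SVP.

The dispersion term is taken by itself: at B3LYP-D3(BJ)/def2-SVP, in electronic energy, the D3(BJ) dispersion term moves the barrier, counted from the minimum at the reactant end of the path, by 0.1 kcal/mol, which counts as about the same. For the next level in the order of names, going from B3LYP-D3(BJ)/def2-SVP to M06-2X/def2-TZVP//B3LYP-D3(BJ)/def2-SVP, in electronic energy in the gas phase, lowers the barrier, counted from the minimum at the reactant end of the path, by 2.3 kcal/mol. For the remaining level, going from B3LYP-D3(BJ)/def2-SVP to ωB97M-V/def2-TZVP//B3LYP-D3(BJ)/def2-SVP, in electronic energy in the gas phase, moves the barrier, counted from the minimum at the reactant end of the path, by 0.1 kcal/mol, which counts as about the same.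

Now the barriers themselves, in the same order of levels. For the level that has the dispersion term taken out, the calculation finds a 96.2 kcal/mol barrier in electronic energy above the minimum at the reactant end of the path at B3LYP/def2-SVP//B3LYP-D3(BJ)/def2-SVP in the gas phase. The next single point yields a 94.0 kcal/mol barrier in electronic energy above the minimum at the reactant end of the path at M06-2X/def2-TZVP//B3LYP-D3(BJ)/def2-SVP in the gas phase. The remaining single point comes out as a 96.4 kcal/mol barrier in electronic energy above the minimum at the reactant end of the path at ωB97M-V/def2-TZVP//B3LYP-D3(BJ)/def2-SVP in the gas phase.

The reaction energies belong to a separate question: how does the product end of the path, with the two fragments, stand against the reactant end? The geometry's own level has a 57.6 kcal/mol reaction energy in electronic energy between the minima at the two ends of the path at B3LYP-D3(BJ)/def2-SVP in the gas phase. With the dispersion term left out the result is a 54.9 kcal/mol reaction energy in electronic energy between the minima at the two ends of the path at B3LYP/def2-SVP//B3LYP-D3(BJ)/def2-SVP in the gas phase. Next in the order of levels stands a 57.3 kcal/mol reaction energy in electronic energy between the minima at the two ends of the path at M06-2X/def2-TZVP//B3LYP-D3(BJ)/def2-SVP in the gas phase. The list closes with a 58.8 kcal/mol reaction energy in electronic energy between the minima at the two ends of the path at ωB97M-V/def2-TZVP//B3LYP-D3(BJ)/def2-SVP in the gas phase.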